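I start from the drawing: `C[C:3](C)=[N+:1]=[N-:5].CCO[CH:2]=[C:4](C)C>>CCO[CH:2]1[C:3](C)(C)[N:1]=[N:5][C:4]1(C)C`.

C3 carries two methyl groups and is bonded to N1. N1 is bonded to N5, the end atom of the chain. N1 bears the formal plus charge, N5 the formal minus. On the other molecule, C2 carries one hydrogen and an ethoxy group, and C4 carries two methyl groups. C2 and C4 share a double bond.

The step drawn here, read from left to right, is a 1,3-dipolar cycloaddition of a diazo compound to an alkene.

I read the bonds next. C3-C2 forms. N5-C4 forms. C3-N1 drops to a single bond, and C2-C4 drops to a single bond. The product is a ring of five atoms: C2, C3, N1, N5 and C4. Both carbons of the new C3-C2 bond are ring members, and C3 keeps its two methyl groups.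

At the saddle point, the reacting atoms C2, C3, N1, N5 and C4 form a ring. I take that saddle point and the minima on both sides as optimised at B3LYP-D3(BJ)/def2-SVP. Every other level is a single point on those geometries.

Two questions are open. How high is the barrier at each level? How far does each single point sit from the level of the geometry?

Unless something else is named, barriers are counted from the separated molecules and given in electronic energy, in the gas phase, at B3LYP-D3(BJ)/def2-SVP. I begin with the level of the geometry, where the calculation arrives at a 12.8 kcal/mol barrier above the separated molecules, in electronic energy at B3LYP-D3(BJ)/def2-SVP in the gas phase. I now take the single points one by one. The first returns a 23.4 kcal/mol barrier above the separated molecules, in electronic energy at B3LYP/def2-SVP//B3LYP-D3(BJ)/def2-SVP in the gas phase. The second comes out at a 14.0 kcal/mol barrier above the separated molecules, in electronic energy at M06-2X/6-31G(d)//B3LYP-D3(BJ)/def2-SVP in the gas phase. The third brings a 15.4 kcal/mol barrier above the separated molecules, in electronic energy at PBE0-D3(BJ)/def2-TZVP//B3LYP-D3(BJ)/def2-SVP in the gas phase.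

Now I turn to the far end of the step. Where does the ring product stand against the two starting molecules? I start again from the level of the geometry, with a reaction energy of -32.1 kcal/mol between the separate, relaxed molecules of the two sides, in electronic energy at B3LYP-D3(BJ)/def2-SVP in the gas phase. The first single point has a reaction energy of -21.8 kcal/mol between the separate, relaxed molecules of the two sides, in electronic energy at B3LYP/def2-SVP//B3LYP-D3(BJ)/def2-SVP in the gas phase. The second has a reaction energy of -42.2 kcal/mol between the separate, relaxed molecules of the two sides, in electronic energy at M06-2X/6-31G(d)//B3LYP-D3(BJ)/def2-SVP in the gas phase. The third has a reaction energy of -36.3 kcal/mol between the separate, relaxed molecules of the two sides, in electronic energy at PBE0-D3(BJ)/def2-TZVP//B3LYP-D3(BJ)/def2-SVP in the gas phase.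

That leaves the second question, and I keep the same order of levels. Set against B3LYP-D3(BJ)/def2-SVP, B3LYP/def2-SVP//B3LYP-D3(BJ)/def2-SVP raises the barrier, counted from the separated molecules, by 10.6 kcal/mol; both barriers are in electronic energy in the gas phase. Next, set against B3LYP-D3(BJ)/def2-SVP, M06-2X/6-31G(d)//B3LYP-D3(BJ)/def2-SVP raises the barrier, counted from the separated molecules, by 1.2 kcal/mol; both barriers are in electronic energy in the gas phase. Finally, set against B3LYP-D3(BJ)/def2-SVP, PBE0-D3(BJ)/def2-TZVP//B3LYP-D3(BJ)/def2-SVP raises the barrier, counted from the separated molecules, by 2.6 kcal/mol; both barriers are in electronic energy in the gas phase.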